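How high is the barrier of this step, you ask, when one saddle point seems to carry so many numbers?

Start from the drawing: `C[C:4]1=[N+:6]([O-:2])CCC1.C[C:7](C(F)(F)F)=[CH2:1]>>C[C@:4]12CCC[N:6]1[O:2][CH2:1][C@@:7]2(C)C(F)(F)F`. The first molecule is a five-membered ring that holds one nitrogen. In that molecule C4 carries a methyl group and is doubly bonded to N6, which bears a positive formal charge. O2 sits on N6 and bears a negative formal charge. In the second molecule C7 carries a methyl group and a trifluoromethyl group, and C1 is a methylene end. The step drawn here, read from left to right, is a 1,3-dipolar cycloaddition of a nitrone to an alkene. Two bonds form, C4-C7 and O2-C1.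

The forecaster reasoned that C4 and C7 would become adjacent quaternary carbons and make the approach demanding. It thought the trifluoromethyl group would tighten the orbital interaction with the nitrone and offset part of that cost. The forecaster reasoned that two pi bonds would give way to two sigma bonds and that the charge separation would be discharged. It expected the bicyclic framework to eat into that gain.

We need a convention before any energy appears. Unless something else is named, an energy here is an electronic energy at ωB97M-V/def2-TZVP on geometries from B3LYP-D3(BJ)/def2-SVP in the gas phase and a barrier is counted from the separated molecules. For this saddle point the calculation gives a barrier that comes to 14.7 kcal/mol above the separated molecules, in electronic energy at ωB97M-V/def2-TZVP//B3LYP-D3(BJ)/def2-SVP in the gas phase. The blind forecast of 18.0 kcal/mol for the barrier in electronic energy above the separated molecules at ωB97M-V/def2-TZVP//B3LYP-D3(BJ)/def2-SVP in the gas phase proved 3.3 kcal/mol too high.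

Now walk through the kinds of energy. Zero-point energy comes in first, and the step shows a barrier that comes to 16.6 kcal/mol above the separated molecules, in electronic energy with zero-point energy at ωB97M-V/def2-TZVP//B3LYP-D3(BJ)/def2-SVP in the gas phase. Enthalpy comes next, with a barrier that comes to 15.7 kcal/mol above the separated molecules, in enthalpy at ωB97M-V/def2-TZVP//B3LYP-D3(BJ)/def2-SVP in the gas phase. Free energy brings a barrier that comes to 31.0 kcal/mol above the separated molecules, in free energy (harmonic, 1 atm) at ωB97M-V/def2-TZVP//B3LYP-D3(BJ)/def2-SVP in the gas phase.

The treatment of low modes after Grimme gives each vibration an entropy between that of a harmonic oscillator and that of a free rotor, closer to the rotor the softer the vibration, while zero-point energy and enthalpy stay harmonic. With that treatment the same saddle point has a barrier that comes to 31.3 kcal/mol above the separated molecules, in free energy (low modes after Grimme, 1 atm) at ωB97M-V/def2-TZVP//B3LYP-D3(BJ)/def2-SVP in the gas phase. The standard state is the next choice, and it gives a barrier that comes to 29.1 kcal/mol above the separated molecules, in free energy (harmonic, 1 M) at ωB97M-V/def2-TZVP//B3LYP-D3(BJ)/def2-SVP in the gas phase.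

The level of theory is a separate choice. Keeping the structures of the saddle point and of the minima on both sides as B3LYP-D3(BJ)/def2-SVP gave them, the barrier in electronic energy above the separated molecules in the gas phase is 9.2 kcal/mol at B3LYP-D3(BJ)/def2-SVP, 9.4 kcal/mol at B3LYP-D3(BJ)/6-31G(d), 12.1 kcal/mol at M06-2X/6-311+G(d,p), 8.6 kcal/mol at PBE0-D3(BJ)/def2-SVP and 14.7 kcal/mol at ωB97M-V/def2-TZVP.

Last, the medium changes. The barrier, counted from the separated molecules, rises by 4.4 kcal/mol on the way from the gas phase into a conductor-like polarizable continuum model of acetonitrile, at B3LYP-D3(BJ)/def2-SVP, in electronic energy.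

Where does the step lead? The path has a reaction energy that comes to -15.9 kcal/mol between the minima at the two ends of the path, in electronic energy at ωB97M-V/def2-TZVP//B3LYP-D3(BJ)/def2-SVP in the gas phase. The blind forecast of -30.0 kcal/mol for the reaction energy in electronic energy between the separate, relaxed molecules of the two sides at ωB97M-V/def2-TZVP//B3LYP-D3(BJ)/def2-SVP in the gas phase proved 4.6 kcal/mol too low.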